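`C[C:2](=[CH2:7])[C:8](C)=[O:3].C1[CH:4]=[CH:6]1`

Before any number is trusted, which bonds have to be made? C7-C4 forms and O3-C6 forms; these two new bonds join `C[C:2](=[CH2:7])[C:8](C)=[O:3]` to `C1[CH:4]=[CH:6]1` and give `C[C:2]1=[C:8](C)[O:3][C@@H:6]2C[C@@H:4]2[CH2:7]1`. The drawn structures show what goes along with that. C7-C2 drops to a single bond, C8-O3 drops to a single bond, C4-C6 drops to a single bond, and C2-C8 rises to a double bond. At the saddle point the reacting atoms form a ring of six atoms, and its shape is endo.

What must be settled before an energy can be read at all? The convention has to be stated: what follows is electronic energy at B3LYP-D3(BJ)/def2-SVP in the gas phase wherever nothing else is named, with each barrier counted from the separated molecules. The saddle point and the minima on both sides were optimised at B3LYP-D3(BJ)/def2-SVP, and every other level named below is a single point on those geometries.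

How much does the barrier of this one step depend on the level that is named with it? That question is put to three other levels in turn, each set against the level of the geometries.

What happens with the same functional name and another basis set, without the added term? The calculation finds that in electronic energy in the gas phase, the change from B3LYP-D3(BJ)/def2-SVP to B3LYP/6-31G(d)//B3LYP-D3(BJ)/def2-SVP raises the barrier, counted from the separated molecules, by 7.3 kcal/mol.

What happens when the basis set is kept and the other part of the name is exchanged? Here in electronic energy in the gas phase, the change from B3LYP-D3(BJ)/def2-SVP to PBE0-D3(BJ)/def2-SVP//B3LYP-D3(BJ)/def2-SVP lowers the barrier, counted from the separated molecules, by 2.0 kcal/mol.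

And what of the last level in the set? For this one, in electronic energy in the gas phase, the change from B3LYP-D3(BJ)/def2-SVP to ωB97M-V/def2-TZVP//B3LYP-D3(BJ)/def2-SVP raises the barrier, counted from the separated molecules, by 6.7 kcal/mol.

Shifts alone leave a sceptic asking where each level puts the saddle point. How high does it stand in each case, in the same order of levels? As computed, on the geometries optimised at B3LYP-D3(BJ)/def2-SVP, the saddle point's and those of the minima on both sides, the barrier in electronic energy above the separated molecules in the gas phase comes to 8.1 kcal/mol at B3LYP-D3(BJ)/def2-SVP, 15.4 kcal/mol at B3LYP/6-31G(d), 6.2 kcal/mol at PBE0-D3(BJ)/def2-SVP and 14.9 kcal/mol at ωB97M-V/def2-TZVP.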